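Which groups sit on or next to the reacting atoms? The step as drawn is `CC[N:4]=[N+:9]=[N-:5].COC(=O)[C:6]#[C:7]C(F)(F)F>>CC[n:4]1[n:9][n:5][c:7](C(F)(F)F)[c:6]1C(=O)OC`.

As drawn, from left to right, this step is a 1,3-dipolar cycloaddition of an azide to an alkyne.

What does the azide bring? In `CC[N:4]=[N+:9]=[N-:5]` an ethyl group stands on N4, and its methylene carbon is the neighbour of that nitrogen. N4 is doubly bonded to N9, and N9 is doubly bonded to N5, the open end of the chain. N9 carries a formal positive charge and N5 a formal negative charge. N5 bears no substituent.

What does the alkyne bring? In `COC(=O)[C:6]#[C:7]C(F)(F)F` the triple bond joins C6 and C7. C6 bears a methyl ester group, attached through its carbonyl carbon. C7 bears a trifluoromethyl group. Neither alkyne carbon carries a hydrogen, so each reacting carbon has one substituent and one partner in the triple bond.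

Which atoms are joined to which? N4-C6 forms, linking the ethyl-bearing nitrogen to the ester-bearing carbon. N5-C7 forms, linking the open end of the azide to the carbon with the trifluoromethyl group. These are the two new bonds, and N9 gains no new partner.

What is new in the product? `CC[n:4]1[n:9][n:5][c:7](C(F)(F)F)[c:6]1C(=O)OC` holds a five-membered ring of three nitrogens and two carbons, in the sequence N4, N9, N5, C7, C6. The ethyl group now stands on a ring nitrogen, the ester group on the ring carbon beside it, and the trifluoromethyl group on the ring carbon bonded to N5. The triple bond and the formal charges of the azide are gone.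

Gas phase, electronic energies, barriers from the separated molecules; the geometries come from B3LYP-D3(BJ)/def2-SVP.

The barrier of this step: 6.4 kcal/mol at B3LYP-D3(BJ)/def2-SVP; 11.1 kcal/mol at B3LYP-D3(BJ)/def2-TZVP; the move, +4.7 kcal/mol.

The 131 steps of its class computed alike show +3.6 kcal/mol in the median for that change, eight of ten between +3.0 kcal/mol and +4.9 kcal/mol: this step lies inside that span.

Add the class's median to a barrier at B3LYP-D3(BJ)/def2-SVP: in eight of ten or more of these steps the sum lay within 1.3 kcal/mol of the barrier at B3LYP-D3(BJ)/def2-TZVP; on a next step of the class allow for as much.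

This step's own sum, 10.0 kcal/mol, misses its barrier at B3LYP-D3(BJ)/def2-TZVP by 1.1 kcal/mol: within the allowance; taken as it is, the barrier at B3LYP-D3(BJ)/def2-SVP misses that at B3LYP-D3(BJ)/def2-TZVP by 4.7 kcal/mol; this step is one of the 131 steps counted.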